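The question is what the step `Clc1ccc(-c2c[c:10]([O:6][CH2:1][CH:3]=[CH2:8])[cH:9][cH:2][cH:5]2)cc1>>Clc1ccc(C2=C[C:10](=[O:6])[C@@H:9]([CH2:8][CH:3]=[CH2:1])[CH:2]=[CH:5]2)cc1` does to its bonds and what barrier the calculation gives for it.

The bond to be made is C9-C8, and the bond to be broken is O6-C1. In the reactant, O6 joins the ring carbon C10 to C1, the methylene carbon of an allyl group whose other two carbons are C3 and the terminal C8. C9 is a ring carbon bonded to C10, and it carries a hydrogen. C8 is the carbon that reaches the ring in the product, and C1 is left as the terminal carbon of the allyl group. The allyl group stays in the molecule: it is held by C1 at the oxygen in the reactant and by C8 at the ring in the product.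

Within the allyl group the double bond changes place: C3-C8 drops to a single bond and C1-C3 rises to a double bond. At the oxygen, C10-O6 rises to a double bond, and the ether oxygen becomes the oxygen of a ketone. The six-membered ring changes as well: it bears the ether oxygen in the reactant and is a cyclohexadienone in the product. C9-C10 drops to a single bond, C9-C2 drops to a single bond, and C2-C5 rises to a double bond. C9 ends as a saturated ring carbon bearing its hydrogen and the allyl group, and it is a stereocentre as drawn. The chlorophenyl group stands on the ring carbon next to C5 and carries no label.

At the saddle point the atoms O6, C1, C3, C8, C9 and C10 form a six-membered ring in the shape of a chair, and C2 and C5 stand outside it. The next question is how high that saddle point stands.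

Each number in a solvent rests on single points at the gas-phase geometries, in electronic energy at B3LYP-D3(BJ)/def2-SVP, and is set against the gas phase; the barrier is counted from the minimum at the reactant end of the path; up to 0.5 kcal/mol counts as about the same.

For this step the calculation gives a barrier of 34.1 kcal/mol in the gas phase.

The conductor-like model lowers the barrier by 1.7 kcal/mol in acetonitrile and lowers it by 0.9 kcal/mol in toluene.

SMD lowers the barrier by 1.2 kcal/mol in acetonitrile and lowers it by 0.6 kcal/mol in toluene.

Which of the two continuum models is used, the conductor-like one or SMD, moves the barrier by no more than 0.5 kcal/mol for either solvent.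

Charges are IAO charges.

The labelled atoms as drawn are the allyl carbons C1, C3 and C8, the oxygen O6 and the ring carbons C10, C9, C2 and C5, and the bonds that change at them are C9-C8, O6-C1, C10-O6, C1-C3, C9-C10, C3-C8, C9-C2 and C2-C5.

The labelled atoms bear 0.20 e more charge, whatever its sign, at the transition state than at the reactant end of the path.

In every 100 steps computed alike whose labelled atoms bear over 0.10 e more charge, signs aside, at the transition state, acetonitrile in the conductor-like model lowers the barrier in 64, raises it in 15 and leaves it about the same in 21: this step belongs to the 64 with the lower barrier; in SMD acetonitrile lowers this step's barrier.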